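For the step `c1c[n:7][c:5]([N:6]=[N+:8]=[N-:1])cc1C1CCCC1>>c1c[n:7]2[n:1][n:8][n:6][c:5]2cc1C1CCCC1`, how high is the barrier, and how far does that number differ from one level of theory to the next?

The bond to be made is N7-N1, between the terminal nitrogen of the azide group and the ring nitrogen of the pyridine, and no bond has to be broken outright. Two further bonds stay in place and change their order: by the computed bond orders, C5-N6 goes up and N8-N1 goes down. In the drawn product a five-membered ring of four nitrogens and one carbon is fused to the six-membered ring, and the cyclopentyl group stands on that six-membered ring on both sides of the arrow. As drawn, from left to right, this step is an azide-tetrazole ring closure.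

The saddle point and the minima on both sides were optimised at B3LYP-D3(BJ)/def2-SVP in gas phase, and every other level here is a single point on those structures. How high is the saddle point above the reactant? What do the other levels give for it, and what for the energy between the two sides? How far does each of them stand from the geometry's own level?

What follows is electronic energy at B3LYP-D3(BJ)/def2-SVP in the gas phase wherever nothing else is named, with each barrier counted from the reactant at its lowest located minimum. The climb to the saddle point comes out as a barrier of 20.2 kcal/mol in electronic energy above the reactant at its lowest located minimum at B3LYP-D3(BJ)/def2-SVP in the gas phase. The first single point returns a barrier of 20.9 kcal/mol in electronic energy above the reactant at its lowest located minimum at B3LYP/def2-SVP//B3LYP-D3(BJ)/def2-SVP in the gas phase. Then comes a barrier of 20.5 kcal/mol in electronic energy above the reactant at its lowest located minimum at PBE0-D3(BJ)/def2-SVP//B3LYP-D3(BJ)/def2-SVP in the gas phase. Its partner with the other basis set shows a barrier of 19.7 kcal/mol in electronic energy above the reactant at its lowest located minimum at PBE0-D3(BJ)/def2-TZVP//B3LYP-D3(BJ)/def2-SVP in the gas phase. The next single point shows a barrier of 21.6 kcal/mol in electronic energy above the reactant at its lowest located minimum at ωB97X-D/def2-SVP//B3LYP-D3(BJ)/def2-SVP in the gas phase. The last one shows a barrier of 22.2 kcal/mol in electronic energy above the reactant at its lowest located minimum at M06-2X/6-311+G(d,p)//B3LYP-D3(BJ)/def2-SVP in the gas phase.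

The next question concerns the two ends of the step, the open azide and the fused ring. The structures' own level has a 0.9 kcal/mol reaction energy in electronic energy between the separate, relaxed molecules of the two sides at B3LYP-D3(BJ)/def2-SVP in the gas phase. Taken in the order used for the barriers, the single points begin with a 1.9 kcal/mol reaction energy in electronic energy between the separate, relaxed molecules of the two sides at B3LYP/def2-SVP//B3LYP-D3(BJ)/def2-SVP in the gas phase. After it stand a -3.5 kcal/mol reaction energy in electronic energy between the separate, relaxed molecules of the two sides at PBE0-D3(BJ)/def2-SVP//B3LYP-D3(BJ)/def2-SVP in the gas phase and a -4.8 kcal/mol reaction energy in electronic energy between the separate, relaxed molecules of the two sides at PBE0-D3(BJ)/def2-TZVP//B3LYP-D3(BJ)/def2-SVP in the gas phase. The list closes with a -3.3 kcal/mol reaction energy in electronic energy between the separate, relaxed molecules of the two sides at ωB97X-D/def2-SVP//B3LYP-D3(BJ)/def2-SVP in the gas phase and a -3.1 kcal/mol reaction energy in electronic energy between the separate, relaxed molecules of the two sides at M06-2X/6-311+G(d,p)//B3LYP-D3(BJ)/def2-SVP in the gas phase.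

What remains is the distance of each level from the one that produced the structures, beginning with the dispersion term. At B3LYP-D3(BJ)/def2-SVP, in electronic energy, the D3(BJ) dispersion term moves the barrier, counted from the reactant at its lowest located minimum, by 0.7 kcal/mol, which counts as about the same. For the next pair of levels, set against B3LYP-D3(BJ)/def2-SVP, PBE0-D3(BJ)/def2-SVP//B3LYP-D3(BJ)/def2-SVP moves the barrier, counted from the reactant at its lowest located minimum, by 0.2 kcal/mol, which counts as about the same, both in electronic energy in the gas phase. With the other basis set, set against B3LYP-D3(BJ)/def2-SVP, PBE0-D3(BJ)/def2-TZVP//B3LYP-D3(BJ)/def2-SVP moves the barrier, counted from the reactant at its lowest located minimum, by 0.6 kcal/mol, which counts as about the same, both in electronic energy in the gas phase. Turning to the next name, set against B3LYP-D3(BJ)/def2-SVP, ωB97X-D/def2-SVP//B3LYP-D3(BJ)/def2-SVP raises the barrier, counted from the reactant at its lowest located minimum, by 1.3 kcal/mol, both in electronic energy in the gas phase. Finally, set against B3LYP-D3(BJ)/def2-SVP, M06-2X/6-311+G(d,p)//B3LYP-D3(BJ)/def2-SVP raises the barrier, counted from the reactant at its lowest located minimum, by 1.9 kcal/mol, both in electronic energy in the gas phase.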